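Let us put the step on the board and read it from left to right: `CC[Si:3](C)(C)[N:6](C)[C:9](C)=[O:4]>>CC[Si:3](C)(C)[O:4]/[C:9](C)=[N:6]/C`.

The forecaster thought straight away of silicon and its readiness to take on a fifth neighbour.

The step drawn here, read from left to right, is a 1,3-shift of a silyl group from nitrogen to oxygen.

We read the drawing atom by atom. Si3 carries an ethyl group and two methyl groups and stands on N6. N6 also carries a methyl group and is joined to C9, and C9 carries a methyl group and is double-bonded to O4. On the right-hand side Si3 stands on O4, and the double bond runs between C9 and N6. So Si3-N6 breaks and Si3-O4 forms, C9-O4 drops to a single bond, and N6-C9 rises to a double bond.

The forecaster pictured a cyclic transition state with silicon bound to both N6 and O4. It reasoned that low-lying orbitals on silicon would accept electron density from an oxygen lone pair. The forecaster thought the oxygen would be a ready nucleophile toward silicon from the outset. The forecaster reasoned that the ring and the rearranged pi system would raise the barrier, and that hypervalent silicon and the unimolecular nature of the step would keep it in check. The forecaster judged that the transition state should stand roughly halfway along, with the two silicon bonds stretched to similar partial lengths. From this the forecaster inferred a figure for each of the two lengths and one for the barrier.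

Now we go to the saddle point itself. The calculation locates it with a single imaginary frequency of 169i cm-1. In the motion across the saddle, Si3-O4 makes up 57% of the stretching of the two forming and breaking bonds in the imaginary mode, and Si3-N6 makes up 43% of the stretching of the two forming and breaking bonds in the imaginary mode.

We start with the bond that breaks. The optimised structures have Si3-N6 measuring 1.81 Å at the reactant end of the path and Si3-N6 measuring 2.05 Å at the transition state. The forecast of 2.05 Å for Si3-N6 is exactly the calculated value and counts as a hit.

Now we take the bond that forms, reading back from the far end of the path. The computed structures have Si3-O4 measuring 1.72 Å at the product end of the path, with Si3-O4 measuring 1.98 Å at the transition state on the way there. For the oxygen side, the forecast of 1.95 Å for Si3-O4 is 0.03 Å shorter than the calculated value and counts as a hit.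

How far has the bonding itself moved at this point? Bond orders are Wiberg bond orders in the IAO basis and charges are IAO charges, at B3LYP-D3(BJ)/def2-SVP. The saddle point carries a bond order of 0.42 for Si3-O4 at the transition state and a bond order of 0.45 for Si3-N6. The two bonds around C9 stand at a bond order of 1.53 for N6-C9 and a bond order of 1.30 for C9-O4. Expressed as progress, Si3-O4 has made 56% of its change in bond order, and Si3-N6 has made 43% of its change in bond order. On average the two forming and breaking bonds stand at 50% of their change in bond order, and the step has a synchronicity of 0.86 at the transition state. On the position of the saddle point, the blind forecast that the transition state would be central holds: the transition state is central.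

That leaves the energies, and the question of how high the climb is. The level is ωB97M-V/def2-TZVP//B3LYP-D3(BJ)/def2-SVP in the gas phase, the energies are given in free energy (harmonic, 1 atm) and a barrier is counted from the minimum at the reactant end of the path, unless something else is named. The step as a whole comes out with a 0.7 kcal/mol reaction energy at ωB97M-V/def2-TZVP//B3LYP-D3(BJ)/def2-SVP in the gas phase, in free energy (harmonic, 1 atm), between the minima at the two ends of the path.

What does a surrounding continuum do to the climb? We try acetonitrile on the board. With the first model, the barrier, counted from the reactant at its lowest located minimum, moves by 1.0 kcal/mol on the way from the gas phase into a conductor-like polarizable continuum model of acetonitrile, at B3LYP-D3(BJ)/def2-SVP, in electronic energy: the two values count as about the same. With the second, the barrier, counted from the reactant at its lowest located minimum, moves by 0.3 kcal/mol on the way from the gas phase into the SMD (solvation model based on density) continuum model of acetonitrile, at B3LYP-D3(BJ)/def2-SVP, in electronic energy: the two values count as about the same.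

We return to the gas phase and line up the functionals, one under the other. With the saddle point and the minima on both sides kept as optimised at B3LYP-D3(BJ)/def2-SVP, the barrier in free energy (harmonic, 1 atm) above the minimum at the reactant end of the path in the gas phase comes to 17.0 kcal/mol at B3LYP-D3(BJ)/def2-SVP, 16.4 kcal/mol at B3LYP-D3(BJ)/def2-TZVP, 18.0 kcal/mol at M06-2X/6-311+G(d,p), 16.1 kcal/mol at M06-2X/def2-TZVP and 14.8 kcal/mol at ωB97M-V/def2-TZVP. The blind forecast of 27.0 kcal/mol for the barrier in free energy (harmonic, 1 atm) above the minimum at the reactant end of the path at ωB97M-V/def2-TZVP//B3LYP-D3(BJ)/def2-SVP in the gas phase lies 12.2 kcal/mol over the calculated value.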